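Question: for `CC[C:7](C)=[N+:4]=[N-:8].c1ccc(C[C:1]#[CH:5])nc1>>CC[C@@:7]1(C)[N:4]=[N:8][CH:5]=[C:1]1Cc1ccccn1`, which bonds change, how high is the barrier, and what does the transition state look like?

The first thought on seeing the structures: two alkyl groups on C7 should make that carbon the nucleophilic end of the dipole. The step drawn here, read from left to right, is a 1,3-dipolar cycloaddition of a diazo compound to an alkyne. Partner A is `CC[C:7](C)=[N+:4]=[N-:8]`, which bears N4, C7 and N8, and partner B is `[CH:5]#[C:1]Cc1ccccn1`, which bears C1 and C5. C7 carries an ethyl and a methyl group, and N4 stands between C7 and N8. C1 carries the methylene group that leads to the pyridine ring, and C5 carries one hydrogen. C7-C1 and N8-C5 are the two bonds that form, and they close a five-membered ring. C7-N4 drops to a single bond, and the triple bond C1-C5 ends as a double bond in that ring.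

So the forecaster expected the C7-C1 contact at the transition state to be somewhat shorter than the N8-C5 contact. The forecaster thought that joining the two substituted ends should raise the barrier and slightly lengthen the C7-C1 contact. It thought the pyridylmethyl group only weakly withdrawing through the methylene, and it reasoned that the alkyne would count as an ordinary terminal alkyne. The forecaster inferred a barrier from these points, counted from the prereaction complex. The forecaster argued that forming two new sigma bonds and a five-membered ring should be strongly exothermic. It concluded that the transition state should come early, with both forming bonds still long and the dipole still nearly linear.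

Now the calculation. The setting, unless another is named: electronic energy, ωB97M-V/def2-TZVP//B3LYP-D3(BJ)/def2-SVP, the gas phase, with a barrier measured from the complex of the two partners. The path has a single stage, and the saddle point carries a single imaginary frequency of 442i cm-1. There the reacting atoms form a ring of five atoms.

How long are the forming bonds at that point? The optimised structure has C7-C1 measuring 2.33 Å at the transition state. The forecast of 2.30 Å for C7-C1 turned out 0.03 Å too short, which counts as a hit. In the same structure stands N8-C5 measuring 2.26 Å. The forecast of 2.42 Å for N8-C5 turned out 0.16 Å too long. The guess that C7-C1 would be the shorter of the two contacts did not hold. The product has C7-C1 measuring 1.51 Å at the product end of the path and N8-C5 measuring 1.43 Å.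

How far have the bonds come? The bond orders are of Wiberg's kind, in the IAO basis, at B3LYP-D3(BJ)/def2-SVP. The saddle point has C7-C1 with a bond order of 0.28 at the transition state and N8-C5 with a bond order of 0.27. The bonds inside the two partners stand at C7-N4 with a bond order of 1.28, C1-C5 with a bond order of 2.56 and N4-N8 with a bond order of 2.27. The two forming bonds have made 26% of their change in bond order on average. On where the saddle point lies along the path, the blind forecast that the transition state would be early holds: the saddle point is early.

What does it cost to reach this shape? The electronic distortion energy of partner B at B3LYP-D3(BJ)/def2-SVP in the gas phase, 12.2 kcal/mol, is smaller than that of partner A, 16.0 kcal/mol. Against that cost stands an electronic interaction energy of -19.9 kcal/mol between the two distorted partners at the transition state at B3LYP-D3(BJ)/def2-SVP in the gas phase. Turning to the orbitals of the separate partners, the gap from the HOMO of partner A to the LUMO of partner B at B3LYP-D3(BJ)/def2-SVP, 4.4 eV, is smaller than the gap from the HOMO of partner B to the LUMO of partner A at B3LYP-D3(BJ)/def2-SVP, 6.0 eV. The step as a whole comes to a -54.6 kcal/mol reaction energy at ωB97M-V/def2-TZVP//B3LYP-D3(BJ)/def2-SVP in the gas phase, in electronic energy, between the minima at the two ends of the path.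

How high is the barrier? The barrier in electronic energy above the complex of the two partners in the gas phase, always with the saddle point and the minima on both sides as optimised at B3LYP-D3(BJ)/def2-SVP, comes to 16.6 kcal/mol at B3LYP-D3(BJ)/def2-SVP, 18.0 kcal/mol at B3LYP/6-31G(d), 17.8 kcal/mol at B3LYP-D3(BJ)/def2-TZVP, 18.2 kcal/mol at M06-2X/6-31G(d) and 18.5 kcal/mol at ωB97M-V/def2-TZVP. The blind forecast of 15.0 kcal/mol for the barrier in electronic energy above the complex of the two partners at ωB97M-V/def2-TZVP//B3LYP-D3(BJ)/def2-SVP in the gas phase turned out 3.5 kcal/mol too low.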